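`C#C[C@H]1[NH:3][C@H:6]1C#N`

A cyano group and the hydrogen H6 sit on C6, and the ring nitrogen N3, which bears the former H6 in no structure but the product, is bonded directly to C6, as the reaction drawn here sets out: `C#C[C@H]1[NH:3][C@H:6]1C#N>>C#C[C@H]1[NH2+:3][C-:6]1C#N`. In this step a hydrogen-nitrogen bond forms and a carbon-hydrogen bond breaks; the steps of its class, steps that start from one molecule, taken from two public data sets and computed anew, all share this pattern of bonds between the same elements. The class takes in which changing bonds share an atom and leaves out all else in a structure; in size the members go up to 9 non-hydrogen atoms. The reactant `C#C[C@H]1[NH:3][C@H:6]1C#N` is a neutral three-membered ring of N3, C6 and a third atom, a carbon that holds one hydrogen and an ethynyl group. N3 is an amine nitrogen with two ring bonds and one hydrogen of its own. Two triple bonds appear in the drawing, one in the ethynyl group and one in the cyano group, and the cyano group is the one attached to a reacting atom. H6 is the atom that the two changing bonds share, and its old and new partners are directly bonded ring neighbours: the C6-H6 bond breaks and the N3-H6 bond forms. In the product `C#C[C@H]1[NH2+:3][C-:6]1C#N`, N3-H6 is the new bond: N3 now bears two hydrogens and a formal positive charge, and C6, with the cyano group as its one substituent, bears a formal negative charge. One level throughout, B3LYP-D3(BJ)/def2-SVP, gas phase, geometries and harmonic frequencies included; in this class one molecule passes through the saddle point; each barrier is taken from the minimum at the reactant end of the path. No vibration is ever at rest; what all of them keep at absolute zero is the zero-point energy, and its change enters the barrier. In electronic energy the barrier is 63.4 kcal/mol, with zero-point energy 59.8 kcal/mol: this step's correction comes to -3.6 kcal/mol. Counted over 197 of the class's steps, the correction has a median of -3.7 kcal/mol; the middle four fifths reach from -4.3 kcal/mol to -3.2 kcal/mol; the step told here lies inside that range. To estimate a further step of this class, take 3.7 kcal/mol off its electronic barrier and expect to be within 0.6 kcal/mol, as for at least four in five counted steps. Here: 63.4 kcal/mol less 3.7 kcal/mol leaves 59.7 kcal/mol, against 59.8 kcal/mol computed: 0.1 kcal/mol apart, inside the margin.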